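`CN(C)C(=O)[C@H]1C[C@H:3]2[N:2]=[N:7][C@@H:5]1[CH:8]=[N:1]2>>CN(C)C(=O)[C@H]1C[CH:3]=[N:1][CH:8]=[CH:5]1.[N:7]#[N:2]`

`C1C[C@H:3]2[N:2]=[N:7][C@@H:5]1[CH:8]=[N:1]2>>C1C[CH:3]=[N:1][CH:8]=[CH:5]1.[N:7]#[N:2]`

The two reactions shown share their class: either one, taken from left to right as drawn, is a retro-Diels-Alder loss of dinitrogen from the bridged adduct of an azine and an alkene or allene.

The single change between the two structures is one substituent: where the hydrogen member has a hydrogen on a ring carbon, the dimethylcarbamoyl member has a dimethylcarbamoyl group, attached through its carbonyl carbon. On the left-hand side of each reaction stands one bicyclic molecule. Its bridgehead carbons, C3 and C5, are joined by three bridges of two atoms each: N2 and N7 with their nitrogen-nitrogen double bond, C8 and N1 with their carbon-nitrogen double bond, and two saturated carbons. On the right-hand side stand two molecules: a six-membered ring holding C3, N1, C8 and C5, and dinitrogen, made of N2 and N7. In both members, C5-N7 and N2-C3 break. C5-C8 rises to a double bond, and so does C3-N1. N1-C8 drops to a single bond. N7-N2, double on the left-hand side, is a triple bond on the right-hand side. The ring carbon carrying the changed group is bonded to C5 on both sides, which puts the group next to an atom whose bonds change. A methylene carbon stands between that ring carbon and C3.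

The reaction energies compared are electronic ones, for the gas phase; lower means further towards the negative; at 1.0 kcal/mol or less apart, two reaction energies are too close to call; structures are not part of the comparison: reactants and products are those optimised at B3LYP-D3(BJ)/def2-SVP for both levels; either member's reaction energy is a difference between the separate, relaxed molecules of the two sides: right-hand side less left-hand side.

The dimethylcarbamoyl member's reaction energy at B3LYP-D3(BJ)/def2-SVP amounts to -31.6 kcal/mol, the hydrogen member's to -30.2 kcal/mol; the dimethylcarbamoyl member's reaction energy is the lower of the two, by 1.4 kcal/mol.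

Taken at B3LYP-D3(BJ)/def2-TZVP, the reaction energy is -37.7 kcal/mol in the dimethylcarbamoyl member's case and -35.5 kcal/mol in the hydrogen member's; the two differ by 2.2 kcal/mol, with the dimethylcarbamoyl member the lower.

The hydrogen member's reaction energy less the dimethylcarbamoyl member's equals the energy of an exchange on paper, in which the hydrogen member's reaction runs forwards and the dimethylcarbamoyl member's backwards.

Between B3LYP-D3(BJ)/def2-SVP and B3LYP-D3(BJ)/def2-TZVP the shifts in reaction energy are -6.1 kcal/mol for the dimethylcarbamoyl member, -5.3 kcal/mol for the hydrogen member; that takes the difference from +1.4 kcal/mol to +2.2 kcal/mol: a change of 0.8 kcal/mol.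

The count for this class covers 416 pairs built from 385 reactions: signs aside, the median is 5.7 kcal/mol for a reaction energy's shift and 0.2 kcal/mol for a difference's change, and 0.5 kcal/mol bounds the change in eight pairs out of ten; a lower member can be named at B3LYP-D3(BJ)/def2-SVP in 191 pairs: at B3LYP-D3(BJ)/def2-TZVP the same member is lower in 182, the other in none, and the call is too close in 9; the pairs counted for the class include this pair.

For a pair of the class that was not counted, the difference at B3LYP-D3(BJ)/def2-SVP serves as the estimate at B3LYP-D3(BJ)/def2-TZVP, to within 0.5 kcal/mol eight times out of ten; the ranking is kept in 182 of 191 ranked pairs; single reaction energies are shifted at least twice as much, 5.7 kcal/mol against 0.2 kcal/mol in the median; the 0.5 kcal/mol reflects how the differences scatter, not how accurate either level is.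

The rule, applied to this pair, misses by 0.8 kcal/mol, outside the 0.5 kcal/mol allowed; at B3LYP-D3(BJ)/def2-SVP as at B3LYP-D3(BJ)/def2-TZVP, the lower reaction energy belongs to the dimethylcarbamoyl member.

How often such an estimate holds was counted on some computed cases of the class; for further cases it may hold less often.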